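I start with what the forecaster had. It had the drawn structures, the list of bonds that change, the level and the medium. It had no number of the calculation. So I do the same and look at the drawing.

The reactant is `[H]/N=[C:3](/C)[CH2:1][C:7](C)(C)[OH:2]`. C3 is the imine carbon and bears a methyl group. C1 is the methylene carbon next to it. C7 is joined to C1 and bears two methyl groups and the hydroxyl oxygen O2. The products are `C[C:7](C)=[CH2:1]` and `[H]/N=[C:3](/C)[OH:2]`. I read the changes off the drawing. C3-O2 forms. C1-C3 breaks. C7-O2 breaks. C7-C1 rises to a double bond. The hydroxyl hydrogen is on O2 on both sides of the arrow. The reacting atoms O2, C7, C1 and C3 close a ring of four atoms.

Now the forecaster's reasoning. The forecaster reasoned that a four-centre step should be costly, since three sigma bonds would all have to be partly present at once with poor overlap. It thought that the two methyl groups on C7 would let that carbon take up positive charge as the oxygen leaves. The forecaster pictured C3 as iminium-like, with the nitrogen lone pair expected to steady it before O2 attaches. It reasoned that charge separation would still be expensive in the gas phase, and that the barrier should lie in the range of uncatalysed shifts of this kind with carbon-carbon cleavage. For the geometry, the forecaster expected C1-C3 to be well stretched. It expected C3-O2 to be still long, since the oxygen would have to swing across from C7. The forecaster judged bond making and bond breaking to be roughly balanced, so it expected a central transition state.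

Now I go through the calculation, item by item. Geometry comes up as my opening question. I take the new bond to oxygen. The optimised saddle point has C3-O2 at 1.62 Å at the transition state, and the product end shows C3-O2 at 1.37 Å at the product end of the path. On that distance, the blind forecast of 2.00 Å for C3-O2 at the transition state was 0.38 Å too long.

Next the carbon-carbon bond that is given up. I find C1-C3 at 1.52 Å at the reactant end of the path, and then C1-C3 at 1.78 Å at the transition state. The forecast of 2.15 Å for C1-C3 was 0.37 Å too long.

The third bond is the one from O2 to the tertiary carbon. The computed structures show C7-O2 at 1.43 Å at the reactant end of the path and C7-O2 at 2.00 Å at the transition state.

What moves at the saddle point? The structure has a single imaginary frequency of 692i cm-1. I look at the shares of that mode. Of the stretching of the three forming and breaking bonds in the imaginary mode, C3-O2 makes up 31%. Of the stretching of the three forming and breaking bonds in the imaginary mode, C1-C3 makes up 34%. Of the stretching of the three forming and breaking bonds in the imaginary mode, C7-O2 makes up 35%.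

How far has each bond come? I need a convention here: bond orders are Wiberg bond orders in the IAO basis and charges are IAO charges. In these terms, C3-O2 has made 61% of its change in bond order at the transition state. C1-C3 has made 36% of its change in bond order. C7-O2 has made 66% of its change in bond order. I also note C7-C1 with a bond order of 1.21. For the whole set, on average the three forming and breaking bonds stand at 55% of their change in bond order. As to where the saddle point lies on the path, the blind forecast that the transition state would be central holds: the transition state is central.

The sequence is my next question. Along the path C3-O2 changes before C1-C3. Likewise, along the path C1-C3 lags behind C7-O2. And the path has a single stage.

The energies are what is left. Before them, the convention: the level is B3LYP-D3(BJ)/def2-SVP in the gas phase and the energies are given in electronic energy, unless something else is named; a barrier is counted from the minimum at the reactant end of the path. Between the two ends, the calculation finds a reaction energy in electronic energy between the minima at the two ends of the path at B3LYP-D3(BJ)/def2-SVP in the gas phase that comes to 9.7 kcal/mol. The climb to the four-membered ring of reacting atoms comes out as a barrier in electronic energy above the minimum at the reactant end of the path at B3LYP-D3(BJ)/def2-SVP in the gas phase that comes to 72.3 kcal/mol. For this height, the blind forecast of 50.0 kcal/mol for the barrier in electronic energy above the minimum at the reactant end of the path at B3LYP-D3(BJ)/def2-SVP in the gas phase was 22.3 kcal/mol too low.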